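Which groups stand at the reacting atoms of `FC(F)(F)[C:4]#[N+:9][N-:8]c1ccccc1.C[CH:2]=[O:6]>>C[C@@H:2]1[N:8](c2ccccc2)[N:9]=[C:4](C(F)(F)F)[O:6]1`? In `FC(F)(F)[C:4]#[N+:9][N-:8]c1ccccc1` a chain of three atoms runs C4, N9, N8. C4 bears a trifluoromethyl group and is triply bonded to N9, N9 carries the formal positive charge, and N8 carries the formal negative charge and a phenyl ring. In `C[CH:2]=[O:6]`, acetaldehyde, the carbonyl carbon C2 bears a methyl group and a hydrogen, and O6 is its doubly bonded oxygen.

The step drawn here, read from left to right, is a 1,3-dipolar cycloaddition of a nitrile imine to a carbonyl group.

Which new bonds join the two molecules? Two bonds form. C4-O6 joins the carbon end of the chain to the carbonyl oxygen, and N8-C2 joins the nitrogen end of the chain to the carbonyl carbon.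

What becomes of the multiple bonds? O6-C2 drops to a single bond. C4-N9, drawn triple in `FC(F)(F)C#[N+][N-]c1ccccc1`, is drawn double in `C[C@H]1OC(C(F)(F)F)=NN1c1ccccc1`.

What does the product look like at these atoms? It is a five-membered ring that holds one oxygen and two adjacent nitrogens. The formal charges on N8 and N9 are gone, and N8 has three single bonds, to N9, to C2 and to its phenyl ring. C2 holds four different substituents, O6, N8, the methyl group and a hydrogen, and is drawn with one configuration.

Nothing was optimised in a solvent model: the gas-phase geometries are kept, and the energy in such a model is computed on them as they are; a barrier is counted from the separated molecules; the level is B3LYP-D3(BJ)/def2-SVP throughout, and the kind of energy is electronic. From the gas phase to a conductor-like polarizable continuum model of acetonitrile this step's barrier goes from 3.5 kcal/mol to 6.1 kcal/mol: a change of +2.6 kcal/mol. Taking the 54 counted steps of the class together, this change of medium moves the barrier by +2.9 kcal/mol in the median; +1.8 kcal/mol to +4.0 kcal/mol covers eight of ten steps; this step, itself counted, lies within that span. When a further step of the class is taken up, the barrier in the gas phase plus 2.9 kcal/mol serves as the estimate of the one in the conductor-like model of acetonitrile; the margin on that is 1.1 kcal/mol, the span's greatest distance from the median; the margin speaks of the shift alone and leaves open whether the continuum model is right. With this step's own numbers the rule reads 3.5 kcal/mol plus 2.9 kcal/mol, or 6.4 kcal/mol; computed in the conductor-like model of acetonitrile, the barrier is 6.1 kcal/mol, a distance of 0.3 kcal/mol, inside the margin; without the 2.9 kcal/mol of the rule the gap is 2.6 kcal/mol.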